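The question is which bonds change in `C[c:5]1[n:7][n:2][n:6](-c2cccc(C3OCCO3)c2)[n:1]1>>C[C:5]#[N+:1][N-:6]c1cccc(C2OCCO2)c1.[N:7]#[N:2]`, what sits at the reacting atoms, and what barrier the calculation gives for the step. As drawn, a methyl group sits on C5, and a phenyl ring sits on N6. As drawn, from left to right, this step is a loss of dinitrogen from a 2-substituted tetrazole to a nitrile imine. The phenyl ring on N6 bears one further substituent, in the meta position relative to N6, through a carbon that is also part of a five-membered ring with two oxygens and two further carbons, a cyclic acetal. The central ring of the reactant has five atoms, one carbon and four nitrogens, linked in the sequence C5, N7, N2, N6, N1, with N1 bonded back to C5. The reactant carries no formal charge. Two bonds of this ring break: C5-N7 and N6-N2. The atoms N7 and N2 leave as dinitrogen, drawn with a triple bond between them. The other product is an open chain, drawn with a triple bond between C5 and N1, a formal positive charge on N1 and a formal negative charge on N6. Its chain reads methyl carbon, C5, N1, N6, phenyl ring. Every barrier here is an electronic energy at B3LYP-D3(BJ)/def2-SVP; as its zero a barrier has the reactant at its lowest located minimum; nothing was optimised in a solvent model: the gas-phase geometries are kept, and the energy in such a model is computed on them as they are. This step's barrier stands at 39.1 kcal/mol in the gas phase and at 39.7 kcal/mol in a conductor-like polarizable continuum model of toluene: a change of +0.6 kcal/mol. Looking at all 274 counted steps of this class, this change of medium moves the barrier by +1.7 kcal/mol in the median; +0.6 kcal/mol to +2.0 kcal/mol covers eight of ten steps; this step is one of the counted; it lies at the lower edge of that span. Turning to a further step of this class, add 1.7 kcal/mol to its barrier in the gas phase to estimate the one in the conductor-like model of toluene; that estimate has a margin of 1.1 kcal/mol, the span's greatest distance from the median; the margin tells how well the one medium's barrier can stand in for the other's, nothing on the continuum model's accuracy; with 1.1 kcal/mol of margin on 1.7 kcal/mol, eight cases of ten share the sign of the shift, while its size runs from +0.6 kcal/mol to +2.0 kcal/mol. Carried out on this step, the rule gives 39.1 kcal/mol plus 1.7 kcal/mol, that is 40.8 kcal/mol, beside 39.7 kcal/mol computed in the conductor-like model of toluene, a distance of 1.1 kcal/mol, inside the margin; the barrier in the gas phase, left as it is, lies 0.6 kcal/mol from the value computed in the conductor-like model of toluene: nearer than the rule's estimate.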